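`[N-:8]=[N+:2]=[O:4].FC(F)(F)c1ccc([C:7]#[CH:5])cc1`

We start at the board with the ring of atoms in which the bonds change: O4, N2, N8, C5 and C7, five atoms in all. Let us write the whole reaction out, labels included: `[N-:8]=[N+:2]=[O:4].FC(F)(F)c1ccc([C:7]#[CH:5])cc1>>FC(F)(F)c1ccc(-[c:7]2[o:4][n:2][n:8][cH:5]2)cc1`. As drawn, from left to right, this step is a 1,3-dipolar cycloaddition of nitrous oxide to an alkyne.

Take the left-hand side apart. In `[N-:8]=[N+:2]=[O:4]` the three atoms form a chain, with N2 in the middle carrying a formal positive charge, N8 at one end carrying a formal negative charge, and O4 at the other end. The second partner is `FC(F)(F)c1ccc([C:7]#[CH:5])cc1`. Its two alkyne carbons are C7 and C5: C7 carries the aryl ring with the trifluoromethyl group, and C5 carries the hydrogen. Now the right-hand side, `FC(F)(F)c1ccc(-[c:7]2[o:4][n:2][n:8][cH:5]2)cc1`. The chain and the alkyne carbons have joined into a five-membered ring, the aryl ring stays on C7, and the hydrogen stays on C5. Reading the two drawings against each other, two bonds form: O4-C7 and N8-C5. Every atom on the left appears again on the right.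

A drawing stops there. It says which atoms end up bonded, and it leaves open how high the path goes, where on it the transition state stands, and how the two new bonds share out their change.

To follow the path we put our conventions on the board. As for energies, energies are given in electronic energy at B3LYP-D3(BJ)/def2-SVP in the gas phase and a barrier is counted from the complex of the two partners, unless something else is named. As for bonds, bond orders are Wiberg bond orders in the IAO basis.

We walk the path from the reactant end, with a finger on O4-C7 and N8-C5: 25% of the way along the stretch of the path in which the bonds change, the electronic energy at B3LYP-D3(BJ)/def2-SVP in the gas phase lies 26.6 kcal/mol above the complex of the two partners; O4-C7 measures 2.26 Å (bond order 0.19), N8-C5 measures 2.07 Å (0.31). Where does the transition state lie? The transition state comes at 31% of the stretch of the path in which the bonds change. How high is the path at that point? The calculation gives a barrier that comes to 27.3 kcal/mol in electronic energy above the complex of the two partners at B3LYP-D3(BJ)/def2-SVP in the gas phase. Beside it we set a barrier that comes to 31.6 kcal/mol in electronic energy above the complex of the two partners at ωB97M-V/def2-TZVP//B3LYP-D3(BJ)/def2-SVP in the gas phase. How far have the two forming bonds come at that point? The two forming bonds have made 26% of their change in bond order at the transition state, on average: by that measure (under 40% early, over 60% late) it is early; where it lies on the way, in per cent of the stretch, is another measure.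

Do N8-C5 and O4-C7 change together, or one after the other? Along the path N8-C5 changes before O4-C7. In numbers, N8-C5 reaches half of its change at 45% of the stretch of the path in which the bonds change, and O4-C7 reaches half of its change at 60% of that stretch. The path has a single stage.

We return to O4-C7 and N8-C5: 96% of the way along the stretch of the path in which the bonds change, the electronic energy at B3LYP-D3(BJ)/def2-SVP in the gas phase lies 29.2 kcal/mol below the complex of the two partners; O4-C7 measures 1.47 Å (bond order 1.03), N8-C5 measures 1.40 Å (1.22). At 96% of that stretch the path is not yet at its end: the energy there lies 12.2 kcal/mol above the minimum at the product end of the path. The calculation finds a reaction energy of -41.4 kcal/mol in electronic energy between the minima at the two ends of the path at B3LYP-D3(BJ)/def2-SVP in the gas phase.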